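`CN(C)C(=O)[CH:8]=[N+:2]=[N-:9].COC[C:6]#[CH:4]>>COC[C:6]1=[CH:4][N:9]=[N:2][C@@H:8]1C(=O)N(C)C`

`[CH2:8]=[N+:2]=[N-:9].COC[C:6]#[CH:4]>>COC[C:6]1=[CH:4][N:9]=[N:2][CH2:8]1`

Taken from left to right as drawn, each of the two reactions is a 1,3-dipolar cycloaddition of a diazo compound to an alkyne.

Both reactions share one alkyne on the left-hand side: C6 carries a methoxymethyl group, C4 carries a hydrogen, and a triple bond joins the two carbons. Both also share the diazo chain C8, N2, N9, with a positive formal charge on N2 and a negative one on N9. In the dimethylcarbamoyl member, C8 bears the dimethylcarbamoyl group and one hydrogen; in the hydrogen member, C8 bears two hydrogens. Each right-hand side is a single molecule, a ring of five atoms running C8, C6, C4, N9, N2 and closing back to C8. Two bonds are new on the right-hand side: C8-C6 and N9-C4. C8-N2 drops to a single bond. C6-C4 is drawn there as a double bond, and the formal charges on N2 and N9 are gone. The one group that is changed is the dimethylcarbamoyl group, whose place the hydrogen member fills with a hydrogen. Its carbonyl carbon is bonded directly to C8 on both sides of the reaction, so the group sits on an atom whose bonds change.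

One definition serves both members: right-hand side less left-hand side, taken between the separate, relaxed molecules of the two sides; the reaction energies compared are electronic ones, for the gas phase; the four numbers rest on the structures optimised at B3LYP-D3(BJ)/def2-SVP; lower means further towards the negative; at 1.0 kcal/mol or less apart, two reaction energies are too close to call. At B3LYP-D3(BJ)/def2-SVP the dimethylcarbamoyl member shows a reaction energy of -52.9 kcal/mol, the hydrogen member one of -55.6 kcal/mol; the hydrogen member's reaction energy is the lower of the two, by 2.7 kcal/mol. The reaction energies at ωB97M-V/def2-TZVP are -53.1 kcal/mol (the dimethylcarbamoyl member) and -57.3 kcal/mol (the hydrogen member): a difference of 4.2 kcal/mol, and the hydrogen member lies lower. Run the hydrogen member's reaction forwards and the dimethylcarbamoyl member's backwards, on paper: the energy of that exchange is the hydrogen member's reaction energy less the dimethylcarbamoyl member's. The shifts from B3LYP-D3(BJ)/def2-SVP to ωB97M-V/def2-TZVP are -0.2 kcal/mol (the dimethylcarbamoyl member) and -1.7 kcal/mol (the hydrogen member); with its sign, the difference is -2.7 kcal/mol before and -4.2 kcal/mol after the change, 1.5 kcal/mol apart. From 491 reactions of this class 566 pairs were formed and counted: by size, reaction energies shift by 2.5 kcal/mol in the median and differences change by 0.5 kcal/mol; eight in ten differences change by no more than 1.4 kcal/mol; 448 pairs can be ranked at B3LYP-D3(BJ)/def2-SVP, and at ωB97M-V/def2-TZVP the ranking is unchanged in 405, reversed in 11 and lost, as too close, in 32; this pair is one of the pairs counted for the class. Looking ahead to the next pair of this class, take the difference at ωB97M-V/def2-TZVP to be its value at B3LYP-D3(BJ)/def2-SVP: within 1.4 kcal/mol of that value eight times out of ten; of the 448 ranked pairs the ranking survives in 405; a difference changes by 0.5 kcal/mol in the median, a reaction energy on its own shifts by 2.5 kcal/mol: at least twice as much; the counts compare one setting with the other and give no verdict on either level. This pair's own difference changes by 1.5 kcal/mol between the two settings, outside the rule's 1.4 kcal/mol; and the hydrogen member keeps the lower reaction energy from B3LYP-D3(BJ)/def2-SVP to ωB97M-V/def2-TZVP.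

How often such an estimate holds was counted on some computed cases of the class; for further cases it may hold less often.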